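`[CH2:6]=[N+:4]=[N-:1].FC(F)[C:9]#[CH:2]>>FC(F)[C:9]1=[CH:2][N:1]=[N:4][CH2:6]1` is the hydrogen member, and `CC[CH:6]=[N+:4]=[N-:1].FC(F)[C:9]#[CH:2]>>CC[C@H:6]1[N:4]=[N:1][CH:2]=[C:9]1C(F)F` is the ethyl member. Taken from left to right as drawn, the one reaction is a 1,3-dipolar cycloaddition of a diazo compound to an alkyne and so is the other.

Both reactions use the same alkyne, in which a triple bond joins C9 and C2, with a difluoromethyl group on C9 and a hydrogen on C2. Both also have a diazo unit, the chain C6, N4, N1, drawn with a positive formal charge on N4 and a negative one on N1. In the hydrogen member, the alkyne stands on the left-hand side with a diazo compound whose C6 carries two hydrogens; in the ethyl member, C6 of the diazo compound carries one hydrogen and the ethyl group. The right-hand side of each reaction is a single uncharged molecule with a five-membered ring of C6, N4, N1, C2 and C9. Two bonds form that the left-hand side does not have: C6-C9 and N1-C2. No two atoms bonded on the left-hand side stand unbonded on the right-hand side; C6-N4 drops to a single bond, and C9-C2 drops to a double bond. The one group changed is the ethyl group, which takes the place of a hydrogen of the hydrogen member. On each side it sits directly on C6, an atom whose bonds change: on the left at the carbon end of the diazo unit, on the right on the ring carbon bonded to N4 and C9.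

A reaction energy is, for both members, the difference between the separate, relaxed molecules of the two sides, left-hand side subtracted from right-hand side; the structures of reactants and products were optimised once, at B3LYP-D3(BJ)/def2-SVP, and both levels use them; reaction energies are ranked with their signs, the more negative being the lower, and not ranked at 1.0 kcal/mol or less apart; neither the kind of energy nor the medium changes: each number is an electronic reaction energy in the gas phase. At B3LYP-D3(BJ)/def2-SVP the hydrogen member shows a reaction energy of -58.7 kcal/mol, the ethyl member one of -62.2 kcal/mol; the difference comes to 3.5 kcal/mol, and the lower value belongs to the ethyl member. At B3LYP-D3(BJ)/def2-TZVP, -53.7 kcal/mol is computed as the reaction energy of the hydrogen member, -55.5 kcal/mol as that of the ethyl member; the ethyl member's reaction energy is the lower of the two, by 1.8 kcal/mol. The difference, the ethyl member's reaction energy less the hydrogen member's, is itself a reaction energy: that of a formal exchange, the ethyl member's reaction run forwards and the hydrogen member's run backwards. From B3LYP-D3(BJ)/def2-SVP to B3LYP-D3(BJ)/def2-TZVP, +5.0 kcal/mol is the shift of the hydrogen member's reaction energy and +6.7 kcal/mol that of the ethyl member's; the difference reads -3.5 kcal/mol at B3LYP-D3(BJ)/def2-SVP and -1.8 kcal/mol at B3LYP-D3(BJ)/def2-TZVP and so changes by 1.7 kcal/mol. Within the class (329 counted pairs from 315 reactions), this change of level shifts a reaction energy by 5.2 kcal/mol and the difference within a pair by 0.6 kcal/mol, median sizes; in eight pairs out of ten the difference changes by at most 1.2 kcal/mol; for the 261 pairs that can be ranked at B3LYP-D3(BJ)/def2-SVP, the ranking at B3LYP-D3(BJ)/def2-TZVP is the same in 228, reversed in 3 and too close to call in 30; this pair was itself counted. If a further pair from the class is to be judged, no correction is applied: the difference at B3LYP-D3(BJ)/def2-SVP is taken over at B3LYP-D3(BJ)/def2-TZVP, and eight times out of ten that misses by 1.2 kcal/mol or less; the ranking is kept in 228 of 261 ranked pairs; for a single reaction energy the median shift is 5.2 kcal/mol, two times the difference's 0.6 kcal/mol or more; the accuracy of either level is not what these counts test. In this pair the difference changes by 1.7 kcal/mol, outside the rule's 1.2 kcal/mol; the ranking is the same both times: the ethyl member lies lower at B3LYP-D3(BJ)/def2-SVP and at B3LYP-D3(BJ)/def2-TZVP.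

How often such an estimate holds was counted on some computed cases of the class; for further cases it may hold less often.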